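`C1C(C1)([C@H]1N(S(=O)(=O)c2ccc(Cl)cc2)[C@H](c2cc(F)cc(F)c2)CCC1)O[C:4]([N:1]1[CH2:2][CH2:3][N:5]([CH2:7][CH2:8]1)[CH:9](C)C)=[O:6]`

N1 carries the carbamate carbonyl C4 with its oxygen O6, and N5 carries an isopropyl group through C9. Beyond the carbamate oxygen lie a cyclopropane ring and a sulfonylated piperidine bearing a fluorinated phenyl group. `C1C(C1)([C@H]1N(S(=O)(=O)c2ccc(Cl)cc2)[C@H](c2cc(F)cc(F)c2)CCC1)O[C:4]([N:1]1[CH2:2][CH2:3][N:5]([CH2:7][CH2:8]1)[CH:9](C)C)=[O:6]` The moving part is the ring path C3-C2-N1-C8-C7-N5, closed by the bond from N5 to C3. The motion is a piperazine ring leaving its chair.

The forecaster began from the contrast between the ring nitrogens: N1, tied to the carbamate carbonyl, was taken as almost flat and conjugated with C4 and O6, while N5 was read as a pyramidal amine whose branched isopropyl group sat comfortably equatorial. Leaving the chair, it reasoned, meant eclipsing torsions around the ring, with the saturated carbocycle as the yardstick for the cost. The torsions about the carbon-nitrogen bonds were judged softer than those about carbon-carbon bonds, as nitrogen has fewer attached hydrogens, and the flat N1 already resembled a half-chair, so the ring could flatten there cheaply. Conjugation at N1 was thought likely to survive, and the C2-C3 and C7-C8 bonds were assigned most of the eclipsing cost, which put the barrier a little below the carbocyclic value. The end point was pictured as a twist-boat rather than a true boat, with C9 kept pseudo-equatorial to avoid flagpole contact. The distant sulfonamide and cyclopropyl portion was granted only small dispersion changes, and the twist-boat was placed slightly less far above the chair than in the carbocycle.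

The neural network potential OrbMol v2 yielded both energies and geometries. C9 on N5 is equatorial in the starting chair, and from the chair the ring moves to a boat-like form. The total of the bond angles around N1 goes from about 360° in the chair to 360° at the saddle and to about 360° in the boat-like form. The potential approximates ωB97M-V in def2-TZVPD. The departure from flat about N1-C4 is about 5° in the transition state. Barriers start from the starting minimum, as gas-phase electronic energy, unless said otherwise. The motion passes over a barrier of 9.5 kcal/mol in electronic energy. The barrier belongs to a single initial conformer. The forecast of 9.5 kcal/mol for the barrier in electronic energy met the computed value. The thermal treatment gives 9.6 kcal/mol as the free energy of activation at 298 K (Grimme's treatment of low modes). Counted from the start, the final form is 7.0 kcal/mol higher in electronic energy, and the free energy of the step at 298 K comes to 6.8 kcal/mol. The final form then faces a barrier of 2.5 kcal/mol in electronic energy for the way back. On the end minus the start in electronic energy the forecaster gave 5.0 kcal/mol, which is 2.0 kcal/mol too low. This is the first leg of a ring inversion; the way on to the other chair was not computed.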